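In the reactant `C/[C:8](=[N:7]\O)[C@H:9](O)[CH:5]=O`, C8 carries a methyl group and is double-bonded to N7, and N7 carries a hydroxyl group: C8 and N7 are the carbon and the nitrogen of an oxime. Next to C8 stands C9, a stereocentre bearing one hydrogen, a hydroxyl group and the formyl carbon C5, and C5 bears its own hydrogen and a doubly bonded oxygen. The reacting atoms lie along a chain, N7, C8, C9, C5, and each of them bears at least one group that stays on it through the step. The reaction as drawn is `C/[C:8](=[N:7]\O)[C@H:9](O)[CH:5]=O>>C/[C:8]([N:7](O)[CH:5]=O)=[CH:9]/O`. Its class: steps of two public data sets, computed anew, in which bonds between the same elements form, break and change their order in the same pattern.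

One bond forms and one breaks. C5-N7 forms and C9-C5 breaks, and the formyl group passes from C9 to N7, the atom two bonds along the chain. The other two bonds of the chain change in order: C9-C8 rises to a double bond and C8-N7 drops to a single bond. The reacting atoms C5, N7, C8 and C9 form a ring of four atoms at the saddle point. The product `C/[C:8]([N:7](O)[CH:5]=O)=[CH:9]/O` is a formamide whose nitrogen N7 bears the formyl group, a hydroxyl group and C8. It is also an enol: C9, now bearing its hydrogen and hydroxyl group, is double-bonded to C8, and the stereocentre of the reactant is gone. Reactant and product are uncharged isomers, and each hydrogen atom stays on the atom that bears it in the reactant.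

Counted from the minimum at the reactant end of the path: electronic energies, gas phase, geometries from B3LYP-D3(BJ)/def2-SVP throughout. At M06-2X/def2-TZVP this step's barrier is 49.8 kcal/mol, at ωB97M-V/def2-TZVP 50.5 kcal/mol: a move by +0.7 kcal/mol. Eight of ten of the 282 steps of its class computed alike show a move between -0.8 kcal/mol and +1.0 kcal/mol, with a median of -0.1 kcal/mol: this step lies inside that span. A small median move, -0.1 kcal/mol: what counts on a next step of this class computed alike is the allowance, 1.1 kcal/mol around the barrier at M06-2X/def2-TZVP with the median added: it held in eight of ten or more of these steps. For this step the sum is 49.7 kcal/mol and the barrier at ωB97M-V/def2-TZVP 50.5 kcal/mol: 0.8 kcal/mol apart, within the allowance; without the median added the miss is 0.7 kcal/mol; this step is itself among the 282 steps counted.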